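Question: for the cycloaddition `N#C[C:4]#[N+:7][O-:5].COC(=O)[C:8](Br)=[CH2:6]>>COC(=O)[C@:8]1(Br)[C:4](C#N)=[N:7][O:5][CH2:6]1`, how high is the barrier at each level of theory applied to the saddle point, and how does each number stand against that of the level at which the geometry was found?

Two new bonds have to be made, C4-C8 and O5-C6, and as drawn nothing has to be broken outright. In `N#C[C:4]#[N+:7][O-:5]` the carbon C4 carries a cyano group and is triply bonded to N7, which bears the formal positive charge; O5 on N7 bears the negative one. In `COC(=O)[C:8](Br)=[CH2:6]` the carbon C8 holds the bromine and the methyl ester group, and C6 is the methylene end. Along with the ring closure, C4-N7 drops to a double bond and C8-C6 drops to a single bond. The product `COC(=O)[C@@:8]1(Br)[CH2:6][O:5][N:7]=[C:4]1C#N` is a five-membered ring in which C8 has become a quaternary stereocentre next to C4.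

At the saddle point the reacting atoms form a ring of five atoms, with the ester carbonyl group s-cis to the reacting C8-C6 double bond. This structure and the minima on both sides of it were optimised at B3LYP-D3(BJ)/def2-SVP in the gas phase; every other level enters as a single point on those structures. What stays open is this: how high is the barrier at the geometry's own level, what does each of the other levels make of it, and which way does each of them move it?

The convention comes ahead of the energies: barriers are counted from the separated molecules; unless something else is named they are given in electronic energy, in the gas phase, at B3LYP-D3(BJ)/def2-SVP.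

For the barriers, with the saddle point and the minima on both sides kept as optimised at B3LYP-D3(BJ)/def2-SVP, the barrier in electronic energy above the separated molecules in the gas phase comes to 10.2 kcal/mol at B3LYP-D3(BJ)/def2-SVP, 13.7 kcal/mol at M06-2X/6-31G(d), 10.6 kcal/mol at PBE0-D3(BJ)/def2-SVP, 12.7 kcal/mol at PBE0-D3(BJ)/def2-TZVP and 17.3 kcal/mol at ωB97X-D/def2-TZVP.

The reaction energy is a separate matter. At the geometry's own level the cycloaddition has a reaction energy in electronic energy between the separate, relaxed molecules of the two sides at B3LYP-D3(BJ)/def2-SVP in the gas phase that comes to -39.4 kcal/mol. The single points then yield a reaction energy in electronic energy between the separate, relaxed molecules of the two sides at M06-2X/6-31G(d)//B3LYP-D3(BJ)/def2-SVP in the gas phase that comes to -49.6 kcal/mol. Next in line stands a reaction energy in electronic energy between the separate, relaxed molecules of the two sides at PBE0-D3(BJ)/def2-SVP//B3LYP-D3(BJ)/def2-SVP in the gas phase that comes to -45.6 kcal/mol. With the other basis set on the same functional comes a reaction energy in electronic energy between the separate, relaxed molecules of the two sides at PBE0-D3(BJ)/def2-TZVP//B3LYP-D3(BJ)/def2-SVP in the gas phase that comes to -43.5 kcal/mol. The remaining level has a reaction energy in electronic energy between the separate, relaxed molecules of the two sides at ωB97X-D/def2-TZVP//B3LYP-D3(BJ)/def2-SVP in the gas phase that comes to -41.9 kcal/mol.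

Now the shifts of the barrier, in the same sequence of levels. Going from B3LYP-D3(BJ)/def2-SVP to M06-2X/6-31G(d)//B3LYP-D3(BJ)/def2-SVP, in electronic energy in the gas phase, raises the barrier, counted from the separated molecules, by 3.5 kcal/mol. Going from B3LYP-D3(BJ)/def2-SVP to PBE0-D3(BJ)/def2-SVP//B3LYP-D3(BJ)/def2-SVP, in electronic energy in the gas phase, moves the barrier, counted from the separated molecules, by 0.4 kcal/mol, which counts as about the same. Going from B3LYP-D3(BJ)/def2-SVP to PBE0-D3(BJ)/def2-TZVP//B3LYP-D3(BJ)/def2-SVP, in electronic energy in the gas phase, raises the barrier, counted from the separated molecules, by 2.4 kcal/mol. Going from B3LYP-D3(BJ)/def2-SVP to ωB97X-D/def2-TZVP//B3LYP-D3(BJ)/def2-SVP, in electronic energy in the gas phase, raises the barrier, counted from the separated molecules, by 7.1 kcal/mol.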